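Bonds to make in `COC(=O)[C:5](C#N)=[N+:9]=[N-:6].C1CC[C:4](=[S:1])C1>>COC(=O)[C@:5]1(C#N)[N:9]=[N:6][C:4]2(CCCC2)[S:1]1`: C5-S1 and N6-C4. No bond breaks outright as drawn. C5-N9 drops to a single bond, and S1-C4 drops to a single bond. N9-N6 is drawn double on both sides, and the formal charges on N9 and N6 are gone in the product.

As drawn, from left to right, this step is a 1,3-dipolar cycloaddition of a diazo compound to a thiocarbonyl group.

Partner A is `COC(=O)[C:5](C#N)=[N+:9]=[N-:6]`, which bears C5, N6 and N9, and partner B is `[S:1]=[C:4]1CCCC1`, which bears S1 and C4. C5 carries the ester group and the cyano group, and both stay on it in the product. C4 belongs to the carbocycle of partner B. In the product C4 is a spiro centre, shared by that carbocycle and a new five-membered ring of C5, N9, N6, C4 and S1.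

Notation for these notes: bond orders are Wiberg bond orders in the IAO basis and charges are IAO charges, at B3LYP-D3(BJ)/def2-SVP.

Open questions for later me. Which pairing of frontier orbitals has the smaller gap? Do the two new bonds grow in step, or does one run ahead? Where on the path is the saddle point? How high is it, and where does the step end?

Orbitals to begin with. The gap from the HOMO of partner A to the LUMO of partner B at B3LYP-D3(BJ)/def2-SVP, 5.6 eV, is larger than the gap from the HOMO of partner B to the LUMO of partner A at B3LYP-D3(BJ)/def2-SVP, 2.8 eV. The pairing behind the second gap has the HOMO of partner B at -5.7 eV at B3LYP-D3(BJ)/def2-SVP and the LUMO of partner A at -2.9 eV at B3LYP-D3(BJ)/def2-SVP.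

Now the saddle point, a structure with a single imaginary frequency of 380i cm-1. The calculation has C5-S1 at 2.41 Å and N6-C4 at 2.09 Å at the transition state. For comparison, take C5-S1 measuring 1.84 Å at the product end of the path and N6-C4 measuring 1.47 Å.

How far has each new bond come on the bond-order scale? The structure carries C5-S1 with a bond order of 0.34 at the transition state and N6-C4 with a bond order of 0.40. C5-S1 has covered 37% of the way to its product bond order, and N6-C4 has covered 40% of the way to its product bond order. Which one is out in front? At the transition state, N6-C4 and C5-S1 are about equally far along. And over the whole path? Along the path N6-C4 and C5-S1 change together, and along the path the bonds change in one stage.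

The multiple bonds of the partners show C5-N9 with a bond order of 1.20 at the transition state, S1-C4 with a bond order of 1.44 and N9-N6 with a bond order of 2.26. As for the place on the path, the saddle point is early.

That leaves the energies. Barriers are counted from the separated molecules; unless something else is named they are given in enthalpy, in the gas phase, at PBE0-D3(BJ)/def2-TZVP//B3LYP-D3(BJ)/def2-SVP. The climb to the saddle point comes out as a 13.1 kcal/mol barrier in enthalpy above the separated molecules at PBE0-D3(BJ)/def2-TZVP//B3LYP-D3(BJ)/def2-SVP in the gas phase. Product against reactants, the calculation gives a -18.4 kcal/mol reaction energy in enthalpy between the separate, relaxed molecules of the two sides at PBE0-D3(BJ)/def2-TZVP//B3LYP-D3(BJ)/def2-SVP in the gas phase.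

Does a continuum medium shift the climb? Going from the gas phase to the SMD (solvation model based on density) continuum model of acetonitrile at B3LYP-D3(BJ)/def2-SVP, in electronic energy, raises the barrier, counted from the separated molecules, by 3.4 kcal/mol. For the second medium, going from the gas phase to the SMD (solvation model based on density) continuum model of toluene at B3LYP-D3(BJ)/def2-SVP, in electronic energy, raises the barrier, counted from the separated molecules, by 2.1 kcal/mol.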